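What the forecaster could see was the structures and the bonds that change; what it could not see was any number from the calculation. The step is drawn as `Cl[C:8](=[CH2:9])[CH2:6][CH2:1][C:2](c1ccccc1)=[CH2:3]>>Cl[C:8]([CH2:9][CH2:3][C:2](c1ccccc1)=[CH2:1])=[CH2:6]`. The step drawn here, read from left to right, is a Cope rearrangement. The molecules on the two sides of this step are the same, though atoms have changed places: the step is degenerate.

What do the structures show? Along the chain of the reactant the six carbons run C9, C8, C6, C1, C2, C3. Chlorine stands on C8 and the phenyl group on C2. C9 and C3 are the two methylene ends, and C6 and C1 are the two methylene carbons in the middle. C6-C1 breaks and C9-C3 forms. C8-C6 and C1-C2 each rise to a double bond. C9-C8 and C2-C3 each drop to a single bond. In the product the chain runs C6, C8, C9, C3, C2, C1, with chlorine still on C8 and the phenyl group still on C2. The reacting atoms form a ring of six atoms, and the path in question has the boat shape.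

How long should the partial bonds be at the saddle point? The forecaster reasoned that C8 and C2 would carry the most radical character in the array. It thought that both groups would stabilise an odd electron on those carbons, phenyl more strongly than chlorine. The forecaster mistakenly expected this to push the saddle point toward two weakly coupled allyl fragments, whereas stabilising odd electrons on C8 and C2 favours a tighter, cyclohexanediyl-like structure. It expected partial bonds longer than those of the unsubstituted parent, and equal to each other.

Where should the saddle point lie between the two ends? The forecaster concluded that a step with the same molecule on both sides should have a symmetric transition state, lying centrally between reactant and product.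

How high should the barrier be? The forecaster reasoned from the barrier of the unsubstituted parent. It thought that the same stabilisation by phenyl and chlorine would bring that barrier down. It judged that the boat path would add a penalty, from eclipsing along the central bonds and from an unfavourable through-space interaction, which it mistakenly placed between the terminal methylene carbons rather than between C8 and C2.

Now the height of the climb. Energies are given in electronic energy at ωB97M-V/def2-TZVP//B3LYP-D3(BJ)/def2-SVP in the gas phase and a barrier is counted from the reactant at its lowest located minimum, unless something else is named. Between the two ends the calculation finds a reaction energy of 0.0 kcal/mol between the reactant and the product, each at its lowest located minimum, in electronic energy at ωB97M-V/def2-TZVP//B3LYP-D3(BJ)/def2-SVP in the gas phase. The path between them runs over a barrier that comes to 45.0 kcal/mol above the reactant at its lowest located minimum, in electronic energy at ωB97M-V/def2-TZVP//B3LYP-D3(BJ)/def2-SVP in the gas phase. The blind forecast of 37.0 kcal/mol for the barrier in electronic energy above the reactant at its lowest located minimum at ωB97M-V/def2-TZVP//B3LYP-D3(BJ)/def2-SVP in the gas phase turned out 8.0 kcal/mol too low.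

Next, the two bonds that form and break. The path opens with C6-C1 measuring 1.55 Å at the reactant end of the path and closes with C9-C3 measuring 1.55 Å at the product end of the path. The optimised saddle point has C9-C3 measuring 2.13 Å at the transition state. The forecast of 2.35 Å for C9-C3 turned out 0.22 Å too long. The breaking bond shows C6-C1 measuring 2.12 Å. The forecast of 2.35 Å for C6-C1 turned out 0.23 Å too long.

What motion does the saddle point carry? The structure has a single imaginary frequency of 520i cm-1. Of that motion, C9-C3 makes up 51% of the stretching of the two forming and breaking bonds in the imaginary mode, and C6-C1 makes up 49% of the stretching of the two forming and breaking bonds in the imaginary mode. The path runs in one stage.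

Where on the path does the saddle point stand? The charges are IAO charges and the bond orders are of Wiberg's kind, in the IAO basis, at B3LYP-D3(BJ)/def2-SVP. The ring bonds around C8 come to a C8-C6 bond order of 1.42 at the transition state and a C9-C8 bond order of 1.42. Those around C2 come to a C1-C2 bond order of 1.39 and a C2-C3 bond order of 1.40. The two bonds that form and break show a C9-C3 bond order of 0.46 and a C6-C1 bond order of 0.46. C9-C3 stands at 47% of its change in bond order, and C6-C1 stands at 53% of its change in bond order. On average the two forming and breaking bonds stand at 50% of their change in bond order. The blind forecast that the transition state would be central holds: the saddle point is central.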